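The forecaster pictured the carbon end of the diazo group as the part that would do the main work. The step on the page is `Clc1ccc([CH:9]=[N+:2]=[N-:6])cc1.C[C:1]#[C:3]c1ccoc1>>C[C:1]1=[C:3](c2ccoc2)[N:6]=[N:2][C@@H:9]1c1ccc(Cl)cc1`.

The step drawn here, read from left to right, is a 1,3-dipolar cycloaddition of a diazo compound to an alkyne.

Partner A is `[N-:6]=[N+:2]=[CH:9]c1ccc(Cl)cc1`, which bears N2, N6 and C9, and partner B is `C[C:1]#[C:3]c1ccoc1`, which bears C1 and C3. Reading the drawing, C9 sits at one end of the diazo unit and carries a hydrogen and the chlorinated benzene ring. N2 stands in the middle of that unit and N6 at its other end. On the alkyne, C1 carries the methyl group and C3 carries the furan ring. The drawing has C9-C1 and N6-C3 as the two new bonds. C1-C3 drops to a double bond and C9-N2 drops to a single bond. The product is a ring of five atoms: C9, N2, N6, C3 and C1.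

The forecaster reasoned that the carbon-carbon contact would be the primary interaction. It expected C9-C1 to be clearly shorter than N6-C3 at the transition state. The forecaster thought the nitrogen end would be the weaker attacker. It also reasoned that conjugation with the furan would hold C3 back, and that the carbon-nitrogen bond would trail for both reasons.

The height of the climb was argued from three costs. The forecaster reasoned that the alkyne would lack activation, that contact between the methyl group and the aryl group would cost something, and that bringing two molecules together would carry a penalty in free energy.

The forecaster expected an early transition state. It reasoned that both forming bonds would still be well beyond their final lengths there, and that the alkyne would be bent only slightly.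

Now to the calculation. The level is ωB97M-V/def2-TZVP//B3LYP-D3(BJ)/def2-SVP in the gas phase, the energies are given in free energy (harmonic, 1 M) and a barrier is counted from the separated molecules, unless something else is named.

Anyone planning this step asks about the height of the climb, and the calculation arrives at a barrier that comes to 30.4 kcal/mol in free energy (harmonic, 1 M) above the separated molecules at ωB97M-V/def2-TZVP//B3LYP-D3(BJ)/def2-SVP in the gas phase. The blind forecast of 27.0 kcal/mol for the barrier in free energy (harmonic, 1 M) above the separated molecules at ωB97M-V/def2-TZVP//B3LYP-D3(BJ)/def2-SVP in the gas phase lies 3.4 kcal/mol under the calculated value. Across the whole step the calculation reports a reaction energy that comes to -37.0 kcal/mol in free energy (harmonic, 1 M) between the separate, relaxed molecules of the two sides at ωB97M-V/def2-TZVP//B3LYP-D3(BJ)/def2-SVP in the gas phase.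

Next, a look at the orbitals of the two partners. The gap from the HOMO of partner A to the LUMO of partner B at B3LYP-D3(BJ)/def2-SVP, 5.4 eV, is larger than the gap from the HOMO of partner B to the LUMO of partner A at B3LYP-D3(BJ)/def2-SVP, 4.2 eV.

Then the geometry of the top of the climb, where two new bonds are taking shape. The optimised structure has C9-C1 at 2.26 Å at the transition state. The forecast of 2.20 Å for C9-C1 is 0.06 Å shorter than the calculated value and counts as a hit. On the nitrogen side of the ring, the same structure has N6-C3 at 2.29 Å. The forecast of 2.52 Å for N6-C3 is 0.23 Å longer than the calculated value. The ring, once closed, has C9-C1 at 1.50 Å at the product end of the path and N6-C3 at 1.44 Å.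

Lengths give one view of the saddle point, and bond orders give another. The bond orders are of Wiberg's kind, in the IAO basis and the charges are IAO charges, at B3LYP-D3(BJ)/def2-SVP. The two new bonds stand at a C9-C1 bond order of 0.29 at the transition state and an N6-C3 bond order of 0.26. C9-C1 has covered 29% of the way to its product bond order, and N6-C3 has covered 24% of the way to its product bond order. The two forming bonds have made 27% of their change in bond order on average. Among the bonds already present in the partners, the calculation has a C9-N2 bond order of 1.26, a C1-C3 bond order of 2.41 and an N6-N2 bond order of 2.28. The same structure comes with a synchronicity of 0.92 at the transition state. Along the path the bonds change in one stage.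

On where the top of the climb sits along the path, the blind forecast that the transition state would be early holds: the saddle point is early.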